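Look at what sits on the reacting atoms in `CC[C:9]#[N+:4][CH2-:5].C[C:1]#[C:2]c1c(F)c(F)c(F)c(F)c1F>>CC[C:9]1=[N:4][CH2:5][C:2](c2c(F)c(F)c(F)c(F)c2F)=[C:1]1C`. C9 carries an ethyl group and is bonded to N4. C5, on the other side of N4, is a methylene end with two hydrogens. On the other molecule, C1 carries a methyl group, and C2 carries a ring with five fluorine atoms.

The step drawn here, read from left to right, is a 1,3-dipolar cycloaddition of a nitrile ylide to an alkyne. Partner A is `[CH2-:5][N+:4]#[C:9]CC`, which bears N4, C5 and C9, and partner B is `C[C:1]#[C:2]c1c(F)c(F)c(F)c(F)c1F`, which bears C1 and C2.

What has to change? C9-C1 forms and C5-C2 forms, which gives you two new bonds, and C1-C2 and C9-N4 each drop to a double bond. The product as drawn holds a five-membered ring with a carbon-nitrogen double bond in it.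

What would you expect before any calculation? The forecaster reasoned that the fluorinated ring on C2 would make the alkyne electron-poor. It reasoned that the occupied orbital of the ylide should meet the empty orbital of the alkyne, with the largest coefficient on C5, a placing that is probably mistaken, as the occupied orbital of a simple nitrile ylide is usually largest on the nitrile carbon, here C9. On the forecaster's premise, the strongest interaction should develop at C5, and C5-C2 should be further along than C9-C1 at the transition state. So C5-C2 was expected to be the shorter of the two forming bonds there. The forecaster argued that bending the linear triple bond would cost energy, and that the small frontier gaps of nitrile ylides should offset that cost.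

Now to the saddle point. How long are the forming bonds there? The optimised structure has C9-C1 at 2.33 Å and C5-C2 at 2.65 Å at the transition state. Take these two distances one at a time. For C9-C1, the forecast of 2.55 Å for C9-C1 was 0.22 Å too long. The forecast of 2.25 Å for C5-C2 was 0.40 Å too short. Set those distances beside the finished ring, which has C9-C1 at 1.49 Å at the product end of the path and C5-C2 at 1.51 Å.

Distances are one measure, and bond orders are another. Bond orders are Wiberg bond orders in the IAO basis and charges are IAO charges, at B3LYP-D3(BJ)/def2-SVP. The calculation has a bond order of 0.23 for C9-C1 at the transition state and a bond order of 0.15 for C5-C2. Two further bonds belong here, with a bond order of 2.50 for C1-C2 and a bond order of 1.50 for C5-N4. The two forming bonds have made 18% of their change in bond order on average. The blind forecast that C5-C2 would be further along than C9-C1 at the transition state has the numbers leaning against it: they put C9-C1 ahead, though not by enough on every measure for a firm call.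

Where does that put the saddle point between the two ends? The transition state is early, and the path runs in one stage. The saddle point has a single imaginary frequency of 274i cm-1.

That leaves the energy. How high is the climb from the complex? What follows is electronic energy at ωB97M-V/def2-TZVP on geometries from B3LYP-D3(BJ)/def2-SVP in the gas phase wherever nothing else is named, with each barrier counted from the complex of the two partners. The calculation gives a barrier in electronic energy above the complex of the two partners at ωB97M-V/def2-TZVP//B3LYP-D3(BJ)/def2-SVP in the gas phase that comes to 11.1 kcal/mol. The blind forecast of 11.0 kcal/mol for the barrier in electronic energy above the complex of the two partners at ωB97M-V/def2-TZVP//B3LYP-D3(BJ)/def2-SVP in the gas phase was 0.1 kcal/mol too low, which counts as a hit.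

What about the medium around the molecules? Going from the gas phase to the SMD (solvation model based on density) continuum model of acetonitrile at B3LYP-D3(BJ)/def2-SVP, in electronic energy, moves the barrier, counted from the complex of the two partners, by 0.2 kcal/mol, which counts as about the same.

And where does the step end? Its end comes with a reaction energy in electronic energy between the minima at the two ends of the path at ωB97M-V/def2-TZVP//B3LYP-D3(BJ)/def2-SVP in the gas phase that comes to -92.4 kcal/mol.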